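`C/[N:7]=[CH:8]/[CH:9]=[N+:2]=[N-:5]>>C[n:7]1[cH:8][cH:9][n:2][n:5]1`

`C[Si](C)(C)[C:9](/[CH:8]=[N:7]/C)=[N+:2]=[N-:5]>>C[Si](C)(C)[c:9]1[cH:8][n:7](C)[n:5][n:2]1`

The two reactions drawn here belong to one class: read from left to right, each is a ring closure of an alpha-diazoimine to a 1,2,3-triazole.

The hydrogen member and the trimethylsilyl member share one skeleton. A methyl group sits on the imine nitrogen N7, N7 is double-bonded to C8, C8 carries a hydrogen and is joined to C9, and C9 bears the diazo unit, with N2 bound to C9 and N5 at the tip. N2 carries a formal plus charge and N5 a formal minus charge. In both members the chain closes on itself: the N7-N5 bond forms, and it is the one new bond. No bond breaks as drawn. Around the new ring the double bonds shift: N7-C8 and C9-N2 drop to single bonds and C8-C9 rises to a double bond. The one difference between the members is the group on C9: a hydrogen in the hydrogen member, and a trimethylsilyl group, bound through silicon, in the trimethylsilyl member. C9 gains no new partner and loses none. Its neighbours C8 and N2 stand next to N7 and N5, and the group sits across the ring from the new bond. Each product is a neutral triazole, a five-membered ring of three nitrogens and two carbons, with the methyl group on one ring nitrogen and the varied group on a ring carbon.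

Two barriers that lie 1.0 kcal/mol or less apart count as too close to call; a barrier means, for both members, the height above the reactant at its lowest located minimum; the barriers are given in electronic energy, in the gas phase; one set of geometries, from B3LYP-D3(BJ)/def2-SVP, serves both levels. The barriers at M06-2X/def2-TZVP are 12.2 kcal/mol for the hydrogen member and 16.5 kcal/mol for the trimethylsilyl member; the hydrogen member's is the lower by 4.3 kcal/mol. The hydrogen member comes to a barrier of 9.7 kcal/mol at ωB97M-V/def2-TZVP, the trimethylsilyl member to one of 13.3 kcal/mol: the hydrogen member has the lower barrier, by 3.6 kcal/mol. With the change of level the hydrogen member's barrier moves by -2.5 kcal/mol and the trimethylsilyl member's by -3.2 kcal/mol; the gap, the trimethylsilyl member's barrier less the hydrogen member's, goes from +4.3 kcal/mol to +3.6 kcal/mol: a move of 0.7 kcal/mol. For the 31 pairs counted in this class, which 31 reactions make up, the same change of level moves a barrier by 2.5 kcal/mol in the median and a pair's gap by 0.5 kcal/mol, sizes without sign; eight of ten gaps move by 0.8 kcal/mol or less; the order that is called at M06-2X/def2-TZVP, in 18 pairs, stands at ωB97M-V/def2-TZVP in 14, is turned round in none and is too close to call in 4; the count takes in this pair too. Turning to a further pair of the class, the gap at ωB97M-V/def2-TZVP is estimated as the gap at M06-2X/def2-TZVP, plus or minus 0.8 kcal/mol in eight cases of ten; the barriers themselves move at least twice as far: 2.5 kcal/mol in the median against 0.5 kcal/mol; how true either level is lies outside these numbers. The gap of this pair moves by 0.7 kcal/mol, which lies within the 0.8 kcal/mol that covers eight cases of ten; the pair's order holds: the hydrogen member has the lower barrier at M06-2X/def2-TZVP and at ωB97M-V/def2-TZVP.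

How often such an estimate holds was counted on some computed cases of the class; for further cases it may hold less often.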